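Look at the two drawn molecules with me before anything else: partner A is `[O-:3][N+:1]#[C:8]Br`, which bears N1, O3 and C8, and partner B is `[CH2:4]=[C:6](C)CC`, which bears C4 and C6. In partner A the carbon C8 carries a bromine and is drawn with a triple bond to N1, which has a formal positive charge and holds the negatively charged O3. In partner B the alkene end C4 is a plain methylene, while C6 carries a methyl and an ethyl group.

What has to happen to reach `CC[C@@:6]1(C)[CH2:4][C:8](Br)=[N:1][O:3]1`? Two new bonds are needed: C8-C4 forms, and O3-C6 forms. C8-N1 drops to a double bond, and C4-C6 drops to a single bond. The product is a ring of five atoms, with the bromine still on C8 and both alkyl groups on the carbon next to the ring oxygen.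

Now you have your questions. How close are the two ends of partner A to the alkene carbons at the top of the path? The optimised saddle point shows lengths of 2.29 Å for C8-C4 and 2.52 Å for O3-C6 at the transition state. For scale, the finished ring has C8-C4 at 1.50 Å at the product end of the path and O3-C6 at 1.48 Å.

How much bonding is there across those gaps? A word on conventions: bond orders are Wiberg bond orders in the IAO basis and charges are IAO charges, at B3LYP-D3(BJ)/def2-SVP. In the calculation, the bond order of C8-C4 at the transition state, 0.24, is larger than that of O3-C6, 0.15. Counted as progress, on average the two forming bonds stand at 20% of their change in bond order at the transition state. Where does that place the saddle point between the two sides? In the computed path, the saddle point is early, and along the path the bonds change in one stage.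

Which partner hands over electrons? At that geometry, partner B has given up 0.08 e of charge at the transition state.

Next, the energies, and again a convention comes with them: energies are given in free energy (low modes after Grimme, 1 M) at ωB97M-V/def2-TZVP//B3LYP-D3(BJ)/def2-SVP in the gas phase, unless something else is named, and a barrier is counted from the separated molecules. What does it cost to bend each partner into shape? Here the electronic distortion energy of partner B at B3LYP-D3(BJ)/def2-SVP in the gas phase, 3.4 kcal/mol, is smaller than that of partner A, 13.3 kcal/mol. What the two bent partners get back from each other is an electronic interaction energy of -11.8 kcal/mol between the two distorted partners at the transition state at B3LYP-D3(BJ)/def2-SVP in the gas phase.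

How high is the climb, then? The calculation finds a barrier in free energy (low modes after Grimme, 1 M) above the separated molecules at ωB97M-V/def2-TZVP//B3LYP-D3(BJ)/def2-SVP in the gas phase that comes to 19.9 kcal/mol. And where does the step end? The closed ring comes with a reaction energy of -46.8 kcal/mol in free energy (low modes after Grimme, 1 M) between the separate, relaxed molecules of the two sides at ωB97M-V/def2-TZVP//B3LYP-D3(BJ)/def2-SVP in the gas phase.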